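`CC[N+:7](=[CH2:8])[O-:4].c1coc([C:3]#[N:5])n1`

C8-N5 and O4-C3 are the two bonds you have to make, and you can find their atoms in the reaction as drawn: `CC[N+:7](=[CH2:8])[O-:4].c1coc([C:3]#[N:5])n1>>CC[N:7]1[CH2:8][N:5]=[C:3](c2ncco2)[O:4]1`. The step drawn here, read from left to right, is a 1,3-dipolar cycloaddition of a nitrone to a nitrile.

What are the two molecules? On the left stands the nitrone `[CH2:8]=[N+:7]([O-:4])CC`, and the atoms to watch in it are the chain of C8, N7 and O4. C8 is a methylene end with two hydrogens, double-bonded to N7. N7 carries the formal positive charge and an ethyl group, and O4 carries the formal negative charge. The partner, `[N:5]#[C:3]c1ncco1`, is the nitrile. C3 is triple-bonded to N5, and it stands on an oxazole ring, at the ring carbon between the ring oxygen and the ring nitrogen. That ring has five atoms, and none of its bonds is among those that change.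

What has to happen at the reacting atoms? C8 takes N5 as a new neighbour: C8-N5 forms. O4 takes C3 as a new neighbour: O4-C3 forms. C8-N7 drops to a single bond. And N5-C3, a triple bond in the nitrile, is drawn as a double bond on the right. Does any bond break as drawn? None does: N7 and O4 are joined on both sides.

What is new in the product? A five-membered ring of N7, C8, N5, C3 and O4, with no formal charges left. N7 now bears the ethyl group, C8 and O4. C8 bears its two hydrogens, N7 and N5. C3 bears the oxazole ring, O4 and the double bond to N5.

The geometries come from B3LYP-D3(BJ)/def2-SVP; the barriers, electronic energies in the gas phase, count from the separated molecules. From B3LYP-D3(BJ)/def2-SVP to ωB97M-V/def2-TZVP this step's barrier goes from 7.6 kcal/mol to 10.7 kcal/mol: by +3.1 kcal/mol. Among the 36 steps of its class computed alike the median move is +3.2 kcal/mol; between +1.3 kcal/mol and +4.0 kcal/mol lie eight of ten: this step lies inside that span. Add the class's median to a barrier at B3LYP-D3(BJ)/def2-SVP: in eight of ten or more of these steps the sum lay within 1.9 kcal/mol of the barrier at ωB97M-V/def2-TZVP; on a next step of the class allow for as much. This step's own sum, 10.8 kcal/mol, misses its barrier at ωB97M-V/def2-TZVP by 0.1 kcal/mol: within the allowance; without the median added the miss is 3.1 kcal/mol; this step is one of the 36 steps counted.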